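I take the structures alone and commit to one step at a time: `CC(C)[C:8]#[N+:5][O-:3].C[C:7](C(F)(F)F)=[CH2:1]>>CC(C)[C:8]1=[N:5][O:3][C@:7](C)(C(F)(F)F)[CH2:1]1`. The forecaster's first thought was that C1 should be the more accessible end of the alkene.

The step drawn here, read from left to right, is a 1,3-dipolar cycloaddition of a nitrile oxide to an alkene.

Partner A is `CC(C)[C:8]#[N+:5][O-:3]`, which bears O3, N5 and C8, and partner B is `[CH2:1]=[C:7](C)C(F)(F)F`, which bears C1 and C7.

I read the drawing before anything else. Partner A has a formal positive charge on N5 and a formal negative charge on O3. C8 carries the isopropyl group. In partner B, C1 is a bare methylene end. C7 carries a methyl group and a trifluoromethyl group. C8-C1 forms. O3-C7 forms. C1-C7 drops to a single bond. C8-N5 goes from a triple bond to a double bond. The product ring has five atoms: C8, N5, O3, C7 and C1. In the product, C7 has four bonds to four different neighbours, and N5 has lost its formal charge. That much I can defend from the drawing.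

Now the forecaster's reasoning, one item at a time. The forecaster reasoned that O3 had to approach a carbon carrying two groups. It thought the trifluoromethyl group would keep O3-C7 long at the transition state. It expected C8-C1 to be the shorter forming bond and O3-C7 the longer one.

Then the height of the barrier. The forecaster argued that the trifluoromethyl group would lower the frontier orbitals of the alkene and help the interaction. It reasoned that the cost of bringing two molecules together had to be counted in the free energy. It judged the alkyl group on C8 a mild handicap. It thought the substituted alkene would add a little more. The forecaster concluded with a single figure for the barrier.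

Last, the look of the transition state. The forecaster pictured both forming bonds still long and the ring far from closed. It concluded that the transition state would be early.

I turn to the calculation and take the geometry before any energy. The path has a single stage. The saddle point carries a single imaginary frequency of 383i cm-1. I start with the carbon-carbon contact, where the optimised structure has a C8-C1 distance of 2.19 Å at the transition state. The forecast of 2.20 Å for C8-C1 was 0.01 Å too long, which counts as a hit. The carbon-oxygen contact comes next, at an O3-C7 distance of 2.36 Å. The forecast of 2.50 Å for O3-C7 was 0.14 Å too long, which counts as a hit. The closed ring has a C8-C1 distance of 1.51 Å at the product end of the path and an O3-C7 distance of 1.45 Å. I check the motion at the saddle point too. C8-C1 makes up 68% of the stretching of the two forming bonds in the imaginary mode, and O3-C7 makes up 32% of the stretching of the two forming bonds in the imaginary mode.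

Next question: the look of the saddle point. I need a scale for it. Bond orders are Wiberg bond orders in the IAO basis and charges are IAO charges, at B3LYP-D3(BJ)/def2-SVP. The saddle point shows a C8-C1 bond order of 0.30 at the transition state and an O3-C7 bond order of 0.19. Inside the two partners it shows a C8-N5 bond order of 2.12, a C1-C7 bond order of 1.62 and an N5-O3 bond order of 1.40. C8-C1 stands at 30% of its change in bond order, and O3-C7 stands at 21% of its change in bond order. On average the two forming bonds stand at 26% of their change in bond order, and the structure has a synchronicity of 0.82 at the transition state. The blind forecast that the transition state would be early holds: the saddle point is early.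

Now the orbitals of the two partners. The gap from the HOMO of partner A to the LUMO of partner B at B3LYP-D3(BJ)/def2-SVP, 6.2 eV, is smaller than the gap from the HOMO of partner B to the LUMO of partner A at B3LYP-D3(BJ)/def2-SVP, 8.4 eV.

Now the energy, and I fix the convention here. Energies are given in free energy (low modes after Grimme, 1 M) at ωB97M-V/def2-TZVP//B3LYP-D3(BJ)/def2-SVP in the gas phase, unless something else is named, and a barrier is counted from the separated molecules. The whole step comes with a -35.0 kcal/mol reaction energy in free energy (low modes after Grimme, 1 M) between the separate, relaxed molecules of the two sides at ωB97M-V/def2-TZVP//B3LYP-D3(BJ)/def2-SVP in the gas phase. Then the climb, taken apart in electronic energy. The electronic distortion energy of partner B at B3LYP-D3(BJ)/def2-SVP in the gas phase, 5.6 kcal/mol, is smaller than that of partner A, 16.6 kcal/mol. The 16.6 kcal/mol of electronic energy to distort partner A, the 5.6 kcal/mol of electronic energy to distort partner B and the electronic interaction energy of -14.8 kcal/mol between them add up to the barrier of 7.4 kcal/mol in electronic energy above the separated molecules at B3LYP-D3(BJ)/def2-SVP in the gas phase. I also try a continuum medium. Going from the gas phase to a conductor-like polarizable continuum model of toluene at B3LYP-D3(BJ)/def2-SVP, in electronic energy, moves the barrier, counted from the separated molecules, by 0.5 kcal/mol, which counts as about the same. One more medium, for the polar end. Going from the gas phase to the SMD (solvation model based on density) continuum model of acetonitrile at B3LYP-D3(BJ)/def2-SVP, in electronic energy, moves the barrier, counted from the separated molecules, by 0.4 kcal/mol, which counts as about the same.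

Back to the free energy, which is what I came for. Keeping the structures of the saddle point and of the minima on both sides as B3LYP-D3(BJ)/def2-SVP gave them, the barrier in free energy (low modes after Grimme, 1 M) above the separated molecules in the gas phase is 19.6 kcal/mol at B3LYP-D3(BJ)/def2-SVP, 18.6 kcal/mol at B3LYP-D3(BJ)/6-31G(d), 23.2 kcal/mol at B3LYP-D3(BJ)/def2-TZVP, 25.0 kcal/mol at ωB97X-D/6-311+G(d,p) and 24.4 kcal/mol at ωB97M-V/def2-TZVP. The blind forecast of 24.0 kcal/mol for the barrier in free energy (low modes after Grimme, 1 M) above the separated molecules at ωB97M-V/def2-TZVP//B3LYP-D3(BJ)/def2-SVP in the gas phase was 0.4 kcal/mol too low, which counts as a hit.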